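In `CN(C)[C:5]([O:4][C@@H:3](C1CC1)[CH:8]=[CH2:7])=[CH2:6]` the bond from the oxygen O4 to C3 links two three-atom units. On one side stands C5, which carries a dimethylamino group and a double bond to the methylene end C6. On the other side stands C3, which bears a cyclopropyl ring and the vinyl group made of C8 and C7. In the product `CN(C)[C:5](=[O:4])[CH2:6][CH2:7]/[CH:8]=[CH:3]\C1CC1` C6-C7 is a new bond and O4-C3 is lost. C5-O4 rises to a double bond, as does C3-C8, while C6-C5 drops to a single bond, and so does C8-C7. The reacting atoms form a ring of six atoms at the transition state, in the boat shape.

The forecaster reasoned that the amino group on C5 should ease the loss of the carbon-oxygen bond and bring the barrier under that of an unsubstituted ether of this type. It reasoned that the cyclopropyl group would steady a partial positive character growing at C3. The boat shape was expected to cost something over a chair path. For the reaction energy, the forecaster argued that the making of the amide carbonyl would release much energy, and it thought that the cis arrangement of the new alkene would take a small part of this back.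

For the energies a convention is needed: the level is ωB97M-V/def2-TZVP//B3LYP-D3(BJ)/def2-SVP in the gas phase and the energies are given in electronic energy, unless something else is named; a barrier is counted from the reactant at its lowest located minimum. The saddle point then stands for a barrier in electronic energy above the reactant at its lowest located minimum at ωB97M-V/def2-TZVP//B3LYP-D3(BJ)/def2-SVP in the gas phase that comes to 28.7 kcal/mol. The blind forecast of 28.0 kcal/mol for the barrier in electronic energy above the reactant at its lowest located minimum at ωB97M-V/def2-TZVP//B3LYP-D3(BJ)/def2-SVP in the gas phase lies 0.7 kcal/mol under the calculated value and counts as a hit. Across the whole step the calculation finds a -31.8 kcal/mol reaction energy in electronic energy between the separate, relaxed molecules of the two sides at ωB97M-V/def2-TZVP//B3LYP-D3(BJ)/def2-SVP in the gas phase. On that energy, the blind forecast of -24.0 kcal/mol for the reaction energy in electronic energy between the separate, relaxed molecules of the two sides at ωB97M-V/def2-TZVP//B3LYP-D3(BJ)/def2-SVP in the gas phase lies 7.8 kcal/mol over the calculated value.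

The same saddle point can be quoted in other kinds of energy. Zero-point energy is the vibrational energy that a molecule keeps even in its lowest vibrational state. With it, going from electronic energy to electronic energy with zero-point energy at B3LYP-D3(BJ)/def2-SVP in the gas phase lowers the barrier, counted from the reactant at its lowest located minimum, by 1.3 kcal/mol. Next, going from electronic energy to enthalpy at B3LYP-D3(BJ)/def2-SVP in the gas phase lowers the barrier, counted from the reactant at its lowest located minimum, by 1.5 kcal/mol. For the harmonic free energy, going from electronic energy to free energy (harmonic, 1 atm) at B3LYP-D3(BJ)/def2-SVP in the gas phase moves the barrier, counted from the reactant at its lowest located minimum, by 0.7 kcal/mol, which counts as about the same. With the low modes treated after Grimme, the step has a barrier in free energy (low modes after Grimme, 1 atm) above the reactant at its lowest located minimum at ωB97M-V/def2-TZVP//B3LYP-D3(BJ)/def2-SVP in the gas phase that comes to 27.9 kcal/mol, and the other standard state leaves a barrier in free energy (low modes after Grimme, 1 M) above the reactant at its lowest located minimum at ωB97M-V/def2-TZVP//B3LYP-D3(BJ)/def2-SVP in the gas phase that comes to 27.9 kcal/mol.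

The level of theory remains: keeping the structures of the saddle point and of the minima on both sides as B3LYP-D3(BJ)/def2-SVP gave them, the barrier in electronic energy above the reactant at its lowest located minimum in the gas phase is 21.9 kcal/mol at B3LYP-D3(BJ)/def2-SVP, 27.7 kcal/mol at ωB97X-D/6-311+G(d,p), 28.4 kcal/mol at ωB97X-D/def2-TZVP and 28.7 kcal/mol at ωB97M-V/def2-TZVP. Against the level of the geometry, in electronic energy in the gas phase, the change from B3LYP-D3(BJ)/def2-SVP to ωB97X-D/6-311+G(d,p)//B3LYP-D3(BJ)/def2-SVP raises the barrier, counted from the reactant at its lowest located minimum, by 5.7 kcal/mol. Likewise, in electronic energy in the gas phase, the change from B3LYP-D3(BJ)/def2-SVP to ωB97X-D/def2-TZVP//B3LYP-D3(BJ)/def2-SVP raises the barrier, counted from the reactant at its lowest located minimum, by 6.4 kcal/mol.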